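How far along its path from the two partners to the ring does the saddle point of this step lie, and where does that place it among the steps of its class? At the reactant end of the path, before any bond has started to change, the two partners are still unjoined. The reaction as drawn is `C/[N+:2]([CH2-:6])=[CH:3]/C#N.C[CH:5]=[CH2:1]>>C[N:2]1[CH2:6][C@@H:5](C)[CH2:1][C@@H:3]1C#N`. As drawn, from left to right, this step is a 1,3-dipolar cycloaddition of an azomethine ylide to an alkene.

The ylide is `C/[N+:2]([CH2-:6])=[CH:3]/C#N`. Its three-atom unit runs C6, N2, C3. C6 is a methylene end with two hydrogens and a formal negative charge. N2 carries the formal positive charge and a methyl group; it is singly bonded to C6 and doubly bonded to C3. C3 carries one hydrogen and the cyano group. The substituents of the ylide are thus drawn on N2 and C3, and C6 bears only its hydrogens.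

The alkene is `C[CH:5]=[CH2:1]`. Its double bond joins C1 and C5. C1 is a methylene end with no substituent, and C5 carries one hydrogen and a methyl group.

Which atoms meet? The product is `C[N:2]1[CH2:6][C@@H:5](C)[CH2:1][C@@H:3]1C#N`. It is a saturated five-membered ring holding one nitrogen. Walking round it gives N2, C6, C5, C1, C3 and back to N2. The carbon bearing the cyano group has therefore met the unsubstituted end of the alkene, and the methylene end of the ylide has met the alkene carbon bearing the methyl group. C3-C1 forms as a new bond. C6-C5 forms as a new bond. These are the two bonds that form, and no bond breaks as drawn. C1-C5 drops to a single bond. C6-N2 is drawn as a single bond on both sides of the arrow.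

In the product the formal charges are gone, and N2 has three single bonds, to its methyl group, to C6 and to C3. C3, bonded to N2, keeps the cyano group. C5 keeps its methyl group, and its ring neighbours are the methylene carbons C1 and C6. C3 and C5 are the two stereocentres of the product as drawn. The saddle point of this step has the endo shape.

Counted from the complex of the two partners, the energies are electronic, at B3LYP-D3(BJ)/def2-SVP in the gas phase; how far a bond has come is measured by the share made of its change in Wiberg bond order from end to end of the path. The step has a barrier of 7.1 kcal/mol and a reaction energy of -51.1 kcal/mol. At the saddle point C3-C1 measures 2.50 Å (bond order 0.26) and C6-C5 measures 2.28 Å (bond order 0.33). The 258 steps of its class, computed alike, have a median of 27% for how far the two forming bonds have come at the saddle point, and eight of ten lie between 20% and 30%; here it is 28% on the mean: this step lies inside that span. Up to a reaction energy of -43.0 kcal/mol, their median, these steps make up the more downhill half, with saddle points at a median of 26%; the other half at 27%: in this class the two halves do not part clearly; this step is of the more downhill half. Three classes, computed alike and ordered by their median reaction energies, each with that median and, behind it, the median of how far the bonds have come at its saddle points: this step's own class, 258 steps: -43.0 kcal/mol, 27%; 657 steps of the kind a 1,3-dipolar cycloaddition of a diazo compound to an alkene: -23.3 kcal/mol, 34%; 158 steps of the kind a loss of carbon monoxide from a furan-2,3-dione to an alpha-oxoketene: +18.8 kcal/mol, 69%. At the more reliable ωB97M-V/def2-TZVP the median reaction energy for this step's class would be about -52 kcal/mol in place of -43.0 kcal/mol. At ωB97M-V/def2-TZVP the median reaction energy for the 1,3-dipolar cycloaddition of a diazo compound to an alkene would be about -31 kcal/mol in place of -23.3 kcal/mol.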